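Take the groups at the reacting atoms straight from the drawing: `CC(=O)OC[C:8](=[CH2:2])[CH2:9][N+:6](C)(C)[O-:4]>>CC(=O)OC[C:8]([CH2:2][O:4][N:6](C)C)=[CH2:9]`. The step drawn here, read from left to right, is a [2,3]-Meisenheimer rearrangement of an allylic amine oxide. What do you see at N6? It carries the formal plus charge and bears two methyl groups, the negatively charged oxygen O4 and the methylene carbon C9. And next to C9? C9 is joined to C8, the alkene carbon that also bears a methylene group linked through oxygen to the acetate ester group. C8 is double-bonded to the terminal methylene carbon C2, which carries two hydrogens. Which bonds change? C2-O4 forms, and C9-N6 breaks. C2-C8 drops to a single bond, and C8-C9 rises to a double bond. What do you find on the right-hand side? O4 stands between C2 and N6, the product has no formal charges, and C9 is now the terminal methylene carbon of the alkene.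

No structure was relaxed in a solvent model: each such model acts on the gas-phase geometries as they are; all barriers rest on electronic energies from B3LYP-D3(BJ)/def2-SVP; the zero of every barrier is the reactant at its lowest located minimum. This step's barrier is 13.8 kcal/mol in the gas phase and 16.9 kcal/mol in a conductor-like polarizable continuum model of toluene; the shift with the change of medium is +3.1 kcal/mol. Among the steps counted for the class, 91 in all, the median shift of the barrier is +2.4 kcal/mol; eight of ten lie between +1.1 kcal/mol and +3.1 kcal/mol; this step belongs to those counted and lies at the upper edge of that span. If a further step of this class is in question, the estimate of the barrier in the conductor-like model of toluene is the value in the gas phase plus 2.4 kcal/mol; the margin that goes with the estimate is 1.3 kcal/mol, the farthest that the span runs from its median; the margin is on the shift alone, not on how true the continuum model is; more than half of the median shift is margin here (1.3 kcal/mol of 2.4 kcal/mol): the direction carries to a further step, the size much less so. Taking this step as the case, 13.8 kcal/mol plus 2.4 kcal/mol is 16.2 kcal/mol; the calculation in the conductor-like model of toluene gives 16.9 kcal/mol; the two lie 0.7 kcal/mol apart, inside the margin; with nothing added the gap would be 3.1 kcal/mol. This step's gas-phase barrier is better taken from ωB97M-V/def2-TZVP, which on the same geometries gives 24.7 kcal/mol.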